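Which bonds have to be made and broken in the step `[H]/N=[C:7]1/CC(=O)[CH:9]([O:8]C)[O:4]1>>[H]/N=[C:7](/CC(=O)[CH:9]=[O:4])[O:8]C`, and where does its barrier stand among the steps of its class? By its class are meant the steps of two public data sets, computed anew, that share its pattern of bonds formed, broken and changed in order between the same elements. The bond to be made is C7-O8, and the two bonds to be broken are C7-O4 and C9-O8; in the same step C9-O4 rises to a double bond. Reactant and product are neutral isomers, so this is the rearrangement of a single molecule. The reactant is a ring of five atoms: O4, C7, a methylene carbon, a ketone carbon and C9. C7 is bonded to O4 and to the methylene carbon, and outside the ring it carries a double bond to a nitrogen that bears one hydrogen. C9 is bonded to O4 and to the ketone carbon, and it bears one hydrogen and O8, the oxygen of a methoxy group. O4 is the ring oxygen that links both reacting carbons, and C9 holds two oxygens on one carbon. The methyl group stays on O8 through the step, the hydrogen stays on C9, and the nitrogen stays doubly bonded to C7. The methylene carbon and the ketone group stand between C7 and C9 and take no part in the bond changes. At the saddle point the reacting atoms C7, O8, C9 and O4 form a ring of four atoms. The product is an open chain: C7 now bears the methoxy group beside the nitrogen, and C9 ends the chain as an aldehyde carbon. Counted from the minimum at the reactant end of the path: electronic energies, gas phase, geometries from B3LYP-D3(BJ)/def2-SVP throughout. Between M06-2X/def2-TZVP and ωB97M-V/def2-TZVP this step's barrier moves by -3.1 kcal/mol: from 63.6 kcal/mol to 60.5 kcal/mol. Of its class 112 steps are computed alike: for them that move has a median of -3.6 kcal/mol, and eight of ten lie between -5.0 kcal/mol and -2.8 kcal/mol: this step lies inside that span. In eight of ten or more of these steps the class's median, added to the barrier at M06-2X/def2-TZVP, gave the barrier at ωB97M-V/def2-TZVP to within 1.4 kcal/mol: on a next step of the class computed alike allow for that much. For this step the sum is 60.0 kcal/mol and the barrier at ωB97M-V/def2-TZVP 60.5 kcal/mol: 0.5 kcal/mol apart, within the allowance; with nothing added the two barriers lie 3.1 kcal/mol apart; this step is one of the 112 steps counted.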